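What does a forecaster think on first seeing `[H]/N=[C:7]1/O[C:1]1(O)/[CH:6]=[N:9]/C>>[H]/N=[c:7]1/o[c:1](O)[cH:6][n:9]1C`? The forecaster thought of a ring expansion.

What do the drawings hold? In the reactant a three-membered ring joins C7, the ring oxygen and C1. C7 carries an exocyclic imine with a hydrogen on its nitrogen. C1 carries a hydroxyl group and an arm in which C6 is double-bonded to N9, and N9 bears a methyl group. In the product a five-membered ring joins C7, the ring oxygen, C1, C6 and N9. The imine on C7 and the hydroxyl group on C1 are still in place. N9-C7 forms and C7-C1 breaks.

What should such a step cost? The forecaster reasoned that the pendant nitrogen would close onto C7 as the ring bond opened. It expected the opened ring and the conjugated five-membered product to make the step strongly downhill. Opening a carbon-carbon bond of the ring would still cost real energy before the new nitrogen-carbon contact paid anything back. That cost should fix the height of the barrier.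

How far should the two bonds have moved at the saddle point? The forecaster expected C7-C1 to be clearly stretched there. N9-C7 should still be long, since the nitrogen would begin to bond only once positive character had developed on C7. The ring oxygen and the exocyclic imine nitrogen were expected to support that positive character.

And the look of the transition state as a whole? The forecaster reasoned that substantial progress in breaking, limited progress in forming and the strong release of energy should balance; it concluded that the transition state would be central.

Now the calculation. Energies are given in electronic energy at B3LYP-D3(BJ)/def2-SVP in the gas phase, unless something else is named, and a barrier is counted from the minimum at the reactant end of the path.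

How high is the climb? The calculation gives a barrier of 45.6 kcal/mol in electronic energy above the minimum at the reactant end of the path at B3LYP-D3(BJ)/def2-SVP in the gas phase. The blind forecast of 23.0 kcal/mol for the barrier in electronic energy above the minimum at the reactant end of the path at B3LYP-D3(BJ)/def2-SVP in the gas phase lies 22.6 kcal/mol under the calculated value.

What lies at the far end of the path? The step comes out with a reaction energy of -35.2 kcal/mol in electronic energy between the minima at the two ends of the path at B3LYP-D3(BJ)/def2-SVP in the gas phase.

What happens to the ring bond? The computed path begins with C7-C1 measuring 1.46 Å at the reactant end of the path and reaches the saddle point with C7-C1 measuring 1.89 Å at the transition state. The forecast of 2.05 Å for C7-C1 is 0.16 Å longer than the calculated value.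

What of the new bond? The path arrives at N9-C7 measuring 1.38 Å at the product end of the path, and the saddle point has N9-C7 measuring 2.16 Å at the transition state. For this distance, the forecast of 2.25 Å for N9-C7 is 0.09 Å longer than the calculated value and counts as a hit.

What kind of motion crosses the saddle point? The structure there has a single imaginary frequency of 613i cm-1. C7-C1 makes up 75% of the stretching of the two forming and breaking bonds in the imaginary mode, and N9-C7 makes up 25% of the stretching of the two forming and breaking bonds in the imaginary mode.

What do the bonds look like at that point? The bond orders are of Wiberg's kind, in the IAO basis and the charges are IAO charges. The optimised structure has an N9-C7 bond order of 0.31 at the transition state and a C7-C1 bond order of 0.35. Two further bonds belong to the change, with an N9-C6 bond order of 1.58 and a C1-C6 bond order of 1.29.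

Where do the charges on the reacting atoms go? N9 has a charge of -0.23 e on N9 at the reactant end of the path, and the saddle point brings a charge of -0.29 e on N9 at the transition state. On C1 the pair is a charge of 0.32 e on C1 at the reactant end of the path and a charge of 0.22 e on C1 at the transition state. C7 starts with a charge of 0.32 e on C7 at the reactant end of the path and comes to a charge of 0.39 e on C7 at the transition state.

How far have the bonds come, then? C7-C1 stands at 63% of its change in bond order, and N9-C7 stands at 27% of its change in bond order. The two forming and breaking bonds have made 45% of their change in bond order on average. The computed structure has a synchronicity of 0.60 at the transition state. The path runs in one stage, and along the path C7-C1 changes before N9-C7. The blind forecast that the transition state would be central holds: the saddle point is central.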